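The drawing holds one silyl group and two oxygens: `CC(C)C[C:7](/[CH:2]=[C:4](/C)[O:6][SiH3:3])=[O:1]>>CC(C)C/[C:7](=[CH:2]/[C:4](C)=[O:6])[O:1][SiH3:3]`. On the left the silyl group sits on O6, and O6 stands on C4, which also bears a methyl group. C4 is joined through C2, which carries one hydrogen, to C7. C7 bears the isobutyl group and the carbonyl oxygen O1. On the right the silyl group sits on O1, and O6 is the carbonyl oxygen on C4.

The step drawn here, read from left to right, is a 1,5-shift of a silyl group between the two oxygens of a silyl enol ether of a 1,3-dicarbonyl compound.

Which bonds must change? The O6-Si3 bond breaks and the O1-Si3 bond forms. C7-C2 and C4-O6 each rise to a double bond. O1-C7 and C2-C4 each drop to a single bond.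

How high should the climb be? The forecaster reasoned that silicon accepts an extra ligand readily. It expected a pentacoordinate silicon at the saddle point, holding both oxygens. The forecaster argued that silicon tolerates such a centre well. It reasoned that the hydrogen atoms on silicon would hinder the shift very little. The forecaster concluded that the shift would be easy.

And how should the two ends compare? The forecaster reasoned that the two sides are almost mirror images. It argued that alkyl groups should stabilise the enol double bond and the carbonyl to a similar degree. It expected the silyloxy group next to the isobutyl group to cost the product a little, and it concluded that the step would run slightly uphill.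

Now the climb itself. What follows is electronic energy at ωB97M-V/def2-TZVP on geometries from B3LYP-D3(BJ)/def2-SVP in the gas phase wherever nothing else is named, with each barrier counted from the reactant at its lowest located minimum. The calculation arrives at a 5.2 kcal/mol barrier in electronic energy above the reactant at its lowest located minimum at ωB97M-V/def2-TZVP//B3LYP-D3(BJ)/def2-SVP in the gas phase. The blind forecast of 17.0 kcal/mol for the barrier in electronic energy above the reactant at its lowest located minimum at ωB97M-V/def2-TZVP//B3LYP-D3(BJ)/def2-SVP in the gas phase came out 11.8 kcal/mol too high.

Where does the count start? The end of the path offers a second starting point, and from there the climb comes to a 5.0 kcal/mol barrier in electronic energy above the minimum at the reactant end of the path at ωB97M-V/def2-TZVP//B3LYP-D3(BJ)/def2-SVP in the gas phase.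

What does the level of theory do to the barrier? On the geometries optimised at B3LYP-D3(BJ)/def2-SVP, the saddle point's and those of the minima on both sides, the barrier in electronic energy above the reactant at its lowest located minimum in the gas phase comes to 5.1 kcal/mol at B3LYP-D3(BJ)/def2-SVP, 4.2 kcal/mol at PBE0-D3(BJ)/def2-SVP, 5.3 kcal/mol at ωB97X-D/def2-SVP, 5.4 kcal/mol at ωB97X-D/def2-TZVP and 5.2 kcal/mol at ωB97M-V/def2-TZVP. Each of these can also be set against the level that made the geometries. Set against B3LYP-D3(BJ)/def2-SVP, PBE0-D3(BJ)/def2-SVP//B3LYP-D3(BJ)/def2-SVP moves the barrier, counted from the reactant at its lowest located minimum, by 0.9 kcal/mol, which counts as about the same, both in electronic energy in the gas phase. Next, set against B3LYP-D3(BJ)/def2-SVP, ωB97X-D/def2-SVP//B3LYP-D3(BJ)/def2-SVP moves the barrier, counted from the reactant at its lowest located minimum, by 0.2 kcal/mol, which counts as about the same, both in electronic energy in the gas phase. Finally, set against B3LYP-D3(BJ)/def2-SVP, ωB97X-D/def2-TZVP//B3LYP-D3(BJ)/def2-SVP moves the barrier, counted from the reactant at its lowest located minimum, by 0.3 kcal/mol, which counts as about the same, both in electronic energy in the gas phase.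

Where does the step lead? The path ends with a reaction energy in electronic energy between the minima at the two ends of the path at ωB97M-V/def2-TZVP//B3LYP-D3(BJ)/def2-SVP in the gas phase that comes to 0.6 kcal/mol. The path also carries a reaction energy in electronic energy between the minima at the two ends of the path at B3LYP-D3(BJ)/def2-SVP in the gas phase that comes to 0.2 kcal/mol. The two sides show a reaction energy in electronic energy between the separate, relaxed molecules of the two sides at ωB97M-V/def2-TZVP//B3LYP-D3(BJ)/def2-SVP in the gas phase that comes to -0.5 kcal/mol. The blind forecast of 0.5 kcal/mol for the reaction energy in electronic energy between the separate, relaxed molecules of the two sides at ωB97M-V/def2-TZVP//B3LYP-D3(BJ)/def2-SVP in the gas phase came out 1.0 kcal/mol too high, which counts as a hit.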